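`C1CC1[N+:2](=[CH2:7])[O-:6].C[C:3](C)=[N:9]CC#N`

What has to happen to C7-C3, O6-N9, C7-N2 and C3-N9 in `C1CC1[N+:2](=[CH2:7])[O-:6].C[C:3](C)=[N:9]CC#N>>C[C:3]1(C)[CH2:7][N:2](C2CC2)[O:6][N:9]1CC#N`? As drawn, from left to right, this step is a 1,3-dipolar cycloaddition of a nitrone to an imine. This way round is one of two ways in which these two partners could add; calculation alone does not settle which way such partners take in an experiment.

Which bonds change? C7-C3 forms between the methylene end of the nitrone and the imine carbon. O6-N9 forms between the nitrone oxygen and the imine nitrogen. C7-N2 drops to a single bond, and C3-N9 drops to a single bond.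

What does each partner carry at these atoms? In `[CH2:7]=[N+:2]([O-:6])C1CC1`, N2 bears the positive formal charge and a cyclopropyl group, O6 bears the negative formal charge, and C7 is a methylene end double-bonded to N2. In `C[C:3](C)=[N:9]CC#N`, C3 bears two methyl groups, N9 bears a cyanomethyl group, and a double bond joins the two atoms.

What is new in the product? `C[C:3]1(C)[CH2:7][N:2](C2CC2)[O:6][N:9]1CC#N` has a new five-membered ring with two nitrogens and one oxygen in it. N2 and O6 bear no formal charge now, O6 stands between N2 and N9, C3 is a saturated ring carbon bearing two methyl groups, and N9 is a ring nitrogen bearing the cyanomethyl group.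

On geometries from B3LYP-D3(BJ)/def2-SVP throughout: electronic energies in the gas phase, with barriers from the separated molecules. This step's barrier reads 15.3 kcal/mol at B3LYP-D3(BJ)/def2-SVP and 22.9 kcal/mol at ωB97M-V/def2-TZVP, a move by +7.6 kcal/mol. Its class, 65 steps computed alike, has a median of +3.3 kcal/mol for that change, with eight of ten from +2.1 kcal/mol to +4.5 kcal/mol: this step lies over the upper end of that span. For a next step of this class computed alike, add the class's median to its barrier at B3LYP-D3(BJ)/def2-SVP and allow 1.2 kcal/mol either way for the barrier at ωB97M-V/def2-TZVP: in the class itself that held for eight of ten or more of the steps. Left as it stands, this step's 15.3 kcal/mol at B3LYP-D3(BJ)/def2-SVP lies 7.6 kcal/mol from its barrier at ωB97M-V/def2-TZVP; the sum comes to 18.6 kcal/mol with the median, 4.3 kcal/mol away: outside the allowance. This step is not among the 65 steps counted.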